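The bonds to make in `CC[N:9]=[N+:4]=[N-:7].COC(=O)OC[C:6]#[CH:8]>>CC[n:9]1[n:4][n:7][cH:8][c:6]1COC(=O)OC` join the two ends of one molecule to the two carbons of the other: N9 of the azide closes onto C6 of the alkyne, forming N9-C6, and N7 closes onto C8, forming N7-C8, while no bond breaks outright. The azide is ethyl azide, a chain of three nitrogens. N9 carries the ethyl group, N4 in the middle has a formal positive charge, and N7 at the end has a formal negative charge. The other molecule is propargyl methyl carbonate, a terminal alkyne. C8 is the end carbon with its hydrogen, and C6 is the inner alkyne carbon, carrying a methylene group whose oxygen leads into the methyl carbonate. The new ring in the product has five atoms, three nitrogens in a row and two carbons. C6-C8, a triple bond in the alkyne, is now a ring bond, and N4-N7 is a ring bond as well. N9 now bears the ethyl group and C6, C6 bears the methylene group, and C8 bears N7 and its hydrogen.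

For this reaction's class there is a card (the numbers of one class's reactions, counted together), made from 52 reactions that we computed ourselves; as drawn, each is a 1,3-dipolar cycloaddition of an azide to an alkyne; these reactions all pair an azide with a terminal alkyne; where a reaction has more than one path, the card counts the one that bonds the substituted carbon of the alkyne to the substituted nitrogen of the azide. From member to member of the card the group on the azide's nitrogen and the group on the methylene carbon beside a terminal triple bond change; as drawn they differ in nothing else. The setting: electronic energy, ωB97M-V/def2-TZVP//B3LYP-D3(BJ)/def2-SVP, the gas phase; a barrier is measured from the separated molecules. On the card the middle eight tenths of the barriers run from 16.4 kcal/mol to 19.3 kcal/mol, around a median of 18.0 kcal/mol. With each member left out in turn, the median of the others misses its barrier by 1.1 kcal/mol on the mean and comes within two kcal/mol for 88% of them. This reaction's own estimate, made without it, is 18.0 kcal/mol. The barrier that the calculation finds for this reaction is 16.9 kcal/mol. Of the card's barriers eight in ten fill a range, and this one lies inside it. The estimate missed by 1.1 kcal/mol, too high; that is about as large as the card's mean error of 1.1 kcal/mol. At the saddle point, N9-C6: between 2.20 Å and 2.25 Å in eight of ten of the card's reactions, 2.23 Å by the card's estimate, 2.19 Å in the calculation; N7-C8: between 2.10 Å and 2.16 Å in eight of ten of the card's reactions, 2.12 Å by the card's estimate, 2.16 Å in the calculation. To within 0.03 Å the calculation has the two forming bonds equally long, whereas the estimate makes N9-C6 the longer.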